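Bonds to make and break in `c1cc([CH2:9]/[CH:6]=[CH:7]\[CH:5]=[CH2:4])ccn1>>c1cc(/[CH:9]=[CH:6]\[CH:7]=[CH:5]/[CH3:4])ccn1`: H9-C4 forms and H9-C9 breaks. Those two are the whole list of bonds that appear or vanish as drawn.

The step drawn here, read from left to right, is a [1,5]-sigmatropic hydrogen shift.

Left side, atom by atom. The reactant is a pyridine with an open five-carbon chain on the ring carbon opposite the nitrogen. The ring has six atoms, one of them that nitrogen, and it stands unchanged on both sides of the arrow. Walking out from the ring, the chain runs C9, C6, C7, C5, C4. C9 is a methylene carbon holding H9, a second hydrogen and the ring. C6 and C7 share a double bond, drawn cis, with C9 and C5 on the same side of it. C7 and C5 share a single bond. C5 and C4 share a double bond, and C4 is the terminal methylene of the chain. As drawn, the reactant has two conjugated double bonds, and the saturated carbon C9 stands between them and the ring.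

Right side. The product is again a pyridine with a five-carbon chain on that same ring carbon, and it has the same atoms as the reactant, which makes the two isomers. C4 is now a methyl carbon, holding the former H9 and its two other hydrogens. C9 keeps one hydrogen and the ring. Both double bonds of the product are drawn cis, and the chain's double bonds now run straight on from the ring.

The chain in between: C9-C6 rises to a double bond, C6-C7 drops to a single bond, C7-C5 rises to a double bond, and C5-C4 drops to a single bond. The pattern of double and single bonds shifts by one position along the chain, while H9 passes from one chain end to the other.

What sits on the reacting atoms: the pyridine ring is the one substituent on the whole chain, and it stands on C9, the carbon that gives up H9. C4, the carbon that takes H9, bears hydrogens alone. C6, C7 and C5 each carry one hydrogen. Both molecules are neutral as drawn.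

At B3LYP-D3(BJ)/def2-SVP in the gas phase: electronic energies, counted from the minimum at the reactant end of the path; a bond's progress is the share made of its change in Wiberg bond order between the path's two ends. The barrier comes to 30.5 kcal/mol, the reaction energy to -4.9 kcal/mol. The saddle point in numbers: H9-C4 1.44 Å (bond order 0.46) and H9-C9 1.45 Å (bond order 0.44). At the saddle point the two forming and breaking bonds have come 50% of their way on the mean; its class, 508 steps computed alike, has a median of 49%, with eight of ten from 47% to 51%: this step lies at the upper edge of that span, within a point of its end. Halved at the median of their reaction energies, -3.4 kcal/mol, these steps show a median of 49% at the saddle points of the half with the lower reaction energies and of 50% in the other half: within a point of each other: in this class the two halves do not part; this step is of the half with the lower reaction energies. Three classes, computed alike and ordered by their median reaction energies, each with that median and, behind it, the median of how far the bonds have come at its saddle points: a 1,3-dipolar cycloaddition of a nitrile oxide to an alkyne, 118 steps: -76.2 kcal/mol, 18%; a transfer of two hydrogens from an amine borane to a carbonyl group, 97 steps: -15.3 kcal/mol, 38%; this step's class, 508 steps: -3.4 kcal/mol, 49%. A next step of this step's class has 2 points to allow for around the class's median: eight of ten or more of its steps keep within that.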